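`N#C[C@@H]1[O:5][CH2:3]1`

The reacting atoms form a ring of three: the carbon C3 and its two hydrogens H3a and H3b. In the reactant `N#C[C@@H]1[O:5][CH2:3]1`, C3 is the methylene carbon of a three-membered ether ring, bonded to the ring oxygen O5 and to the ring carbon that carries the cyano group. The reaction is `N#C[C@@H]1[O:5][CH2:3]1>>[H][H].N#C[C@@H]1[O+:5]=[C-:3]1`. Two bonds break and one forms. C3-H3a breaks, C3-H3b breaks, and H3a-H3b forms, so that dihydrogen `[H][H]` leaves from a single carbon. What remains is `N#C[C@H]1[C-:3]=[O+:5]1`, still a three-membered ring, drawn with a negative formal charge on C3 and a positive one on O5. The bond C3-O5, single in the reactant, rises to a double bond in the drawn product. The cyano group and the carbon that bears it keep their bonds throughout.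

Several things are open. Where do the three atoms stand near the start of the stretch in which the bonds change, and what is the energy there? Where on that stretch does the transition state lie, and how high is it? Do the bond changes come in one stage or in several? And how complete is the hydrogen molecule near the product end?

Two conventions are needed for the walk along the path. For the bonding, the charges are IAO charges and the bond orders are of Wiberg's kind, in the IAO basis. For the energies, the level is B3LYP-D3(BJ)/def2-SVP in the gas phase and the energies are given in electronic energy, unless something else is named; a barrier is counted from the minimum at the reactant end of the path.

The place to look near the reactant end is the triangle itself: the distance between the two hydrogens, and the two bonds from carbon to hydrogen set side by side. The calculation gives the following positions: 6% into the stretch of the path in which the bonds change, the electronic energy at B3LYP-D3(BJ)/def2-SVP in the gas phase stands at 76.8 kcal/mol above the minimum at the reactant end of the path; H3a-H3b is 1.33 Å long (bond order 0.04), C3-H3a is 1.10 Å long (0.87), C3-H3b is 1.39 Å long (0.84).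

Next comes the top of the profile. According to the calculation, the transition state comes at 29% of the stretch of the path in which the bonds change, and judged by how far the bond changes have come, the transition state is early. For one pair of bonds the progress there can be set side by side: at the transition state, C3-H3a and H3a-H3b are about equally far along. As to the course of the whole change, the calculation finds that along the path the bonds change in one stage.

The height of the saddle point is then the question. The path's own profile gives a barrier of 93.7 kcal/mol in electronic energy above the minimum at the reactant end of the path at B3LYP-D3(BJ)/def2-SVP in the gas phase. A single-point energy on the same geometries gives a barrier of 96.4 kcal/mol in electronic energy above the minimum at the reactant end of the path at ωB97M-V/def2-TZVP//B3LYP-D3(BJ)/def2-SVP in the gas phase.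

Beyond the saddle point the matter of interest is the departing pair of hydrogens: its own bond length and bond order, and what is left of its two links to C3. The calculation shows that 96% into the stretch of the path in which the bonds change, the electronic energy at B3LYP-D3(BJ)/def2-SVP in the gas phase stands at 74.9 kcal/mol above the minimum at the reactant end of the path; H3a-H3b is 0.77 Å long (bond order 0.93), C3-H3a is 2.03 Å long (0.06), C3-H3b is 2.58 Å long (0.05).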